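Student: Which bonds have to be made and broken in `FC(F)[C:3]#[N+:7][S-:4].CC[C:9]#[C:8]C(=O)OC>>CC[c:9]1[s:4][n:7][c:3](C(F)F)[c:8]1C(=O)OC`, and what molecules stand on each side?

Tutor: Two bonds have to be made, C3-C8 and S4-C9. As drawn, from left to right, this step is a 1,3-dipolar cycloaddition of a nitrile sulfide to an alkyne. Nothing breaks outright: C3-N7 and C8-C9 are triple bonds in the reactants and ring bonds in the product. The molecule `FC(F)[C:3]#[N+:7][S-:4]` is a nitrile sulfide, a three-atom chain running from C3 through N7 to S4. C3 carries the difluoromethyl group and a triple bond to N7; N7 bears the formal plus charge and S4, at the end of the chain, the formal minus charge. Its partner `CC[C:9]#[C:8]C(=O)OC` is an alkyne ester with an internal triple bond between C8 and C9. C8 carries the methyl ester group, joined through its carbonyl carbon, and C9 carries the ethyl group. The product `CC[c:9]1[s:4][n:7][c:3](C(F)F)[c:8]1C(=O)OC` is an isothiazole, a single five-membered ring of one sulfur, one nitrogen and three carbons, and it carries no formal charge. In that ring C8, with its ester group, stands between C3 and C9.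

A reaction energy is the difference between the separate, relaxed molecules of the two sides; all energies are electronic energies in the gas phase; one set of geometries, optimised at B3LYP-D3(BJ)/def2-SVP, serves both levels. This step's reaction energy is -92.0 kcal/mol at B3LYP-D3(BJ)/def2-SVP and -98.4 kcal/mol at ωB97M-V/def2-TZVP; that is a shift of -6.4 kcal/mol. Within the class, over 396 counted steps, the shift has its median at -6.5 kcal/mol; -8.3 kcal/mol to -4.7 kcal/mol holds eight of ten; this step, one of those counted, lies inside that span. As to a further step of the class, take 6.5 kcal/mol off the value at B3LYP-D3(BJ)/def2-SVP, and the result estimates its reaction energy at ωB97M-V/def2-TZVP, with a margin of 1.8 kcal/mol, that span's farthest reach from its median; such a margin covers the move from one level to the other and says nothing of the error left at the second. Worked on this step, -92.0 kcal/mol less 6.5 kcal/mol makes -98.5 kcal/mol; at ωB97M-V/def2-TZVP the calculation gives -98.4 kcal/mol, a gap of 0.1 kcal/mol, inside the margin.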